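Bonds to make and break in `C/[N:7]=[CH:2]/[O:4][C:5](=O)c1ccc(C#N)cc1>>C[N:7]([CH:2]=[O:4])[C:5](=O)c1ccc(C#N)cc1`: N7-C5 is the new bond, and O4-C5 is lost. The step drawn here, read from left to right, is a Mumm rearrangement.

Left side. The reactant is an acyl imidate. N7 is doubly bonded to C2 and carries a methyl group, so it starts with two neighbours. C2 bears one hydrogen and O4, and O4 links C2 to C5, the carbonyl carbon of a benzoyl unit. The benzene ring of that unit has a cyano group para to the ring carbon attached to C5. Around C5 stand three neighbours: its carbonyl oxygen, O4 and that ring carbon.

Right side. The product is an imide. N7 has three carbon neighbours, all through single bonds: the methyl carbon, C2 and C5. C2 is now a formyl carbon, with its hydrogen and with O4 as the carbonyl oxygen. C5 passes from O4 to N7, and N7 stands in the place O4 held at C5. C2-N7 drops to a single bond, and C2-O4 rises to a double bond. Neither side has a formal charge, and the two molecules are isomers.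

By reaction energy is meant the difference between the reactant and the product, each at its lowest located minimum; the comparison is of electronic energies in the gas phase; one set of geometries, optimised at B3LYP-D3(BJ)/def2-SVP, serves both levels. From B3LYP/def2-SVP to B3LYP-D3(BJ)/def2-SVP this step's reaction energy goes from -16.4 kcal/mol to -19.0 kcal/mol, a shift of -2.6 kcal/mol. For this class (147 counted steps), the shift has its median at -2.5 kcal/mol; -3.3 kcal/mol to -1.1 kcal/mol holds eight of ten; this step, one of those counted, lies inside that span. On a further step of the class, take 2.5 kcal/mol off the value at B3LYP/def2-SVP, and the result estimates its reaction energy at B3LYP-D3(BJ)/def2-SVP, give or take 1.4 kcal/mol, that span's farthest reach from its median; what the margin covers is the shift's spread among the counted steps, not the error of either level. Worked on this step, -16.4 kcal/mol less 2.5 kcal/mol makes -18.9 kcal/mol; at B3LYP-D3(BJ)/def2-SVP the calculation gives -19.0 kcal/mol; the difference, 0.1 kcal/mol, is inside the margin.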